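Start with the ring and what hangs on it: `N#C[C:6]1(C#N)[CH2:3][N:4]1c1ccc(-c2cccc(Cl)c2)cc1`. It is an aziridine, a three-membered ring of two carbons and one nitrogen. The nitrogen, N4, carries a biaryl: a benzene ring bonded at its para position to a second benzene ring, and that second ring has a chlorine meta to the link. Next to N4 stand the two ring carbons. C6 holds two cyano groups and no hydrogen. C3 is a plain methylene, with two hydrogens on it and its two ring bonds. So one end of the ring's carbon-carbon bond holds both cyano groups, and the other end holds hydrogens alone.

The step as drawn is `N#C[C:6]1(C#N)[CH2:3][N:4]1c1ccc(-c2cccc(Cl)c2)cc1>>N#C[C-:6](C#N)[N+:4](c1ccc(-c2cccc(Cl)c2)cc1)=[CH2:3]`.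

On the right-hand side the ring is gone. C6-C3 breaks, and that is the one bond lost in the step. N4 stays attached to both carbons and to the biaryl. N4-C3 rises to a double bond, which leaves a methylene end on a nitrogen with a formal plus charge. C6 keeps its two cyano groups and now shows a formal minus charge, directly bonded to that nitrogen. Nothing enters and nothing leaves: one molecule goes in and one comes out, with the same atoms in a new connection. The biaryl and the cyano groups come through with their bonds as drawn, and the chlorine stays on its ring. For anyone planning to open this ring, the practical question is what the opening costs.

No structure was relaxed in a solvent: each number there rests on single points at the gas-phase geometries and is set against the gas phase; energies are electronic, at B3LYP-D3(BJ)/def2-SVP, the barrier counted from the minimum at the reactant end of the path; 0.5 kcal/mol or less counts as about the same. The calculation gives this ring opening a barrier of 24.4 kcal/mol in the gas phase. For acetonitrile, the conductor-like model lowers the barrier by 2.0 kcal/mol; SMD lowers it by 1.8 kcal/mol. For toluene, the conductor-like model lowers the barrier by 0.9 kcal/mol; SMD lowers it by 1.2 kcal/mol. Acetonitrile leaves the barrier 1.1 kcal/mol below where toluene leaves it, both in the conductor-like model. Charges are IAO charges.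

The labelled atoms are C3, the methylene carbon, N4, the nitrogen bearing the biaryl, and C6, the carbon bearing the two cyano groups; at them C6-C3 breaks and N4-C3 rises to a double bond. At the transition state the labelled atoms bear 0.15 e less charge, signs aside, than at the reactant end of the path. Take 100 steps computed alike whose labelled atoms bear over 0.10 e less charge, signs aside, at the transition state: acetonitrile in the conductor-like model lowers the barrier in 30 of them, leaves it about the same in 35 and raises it in 35; this step is among the 30 with the lower barrier; in SMD acetonitrile lowers this step's barrier. On the same geometries the more reliable ωB97M-V/def2-TZVP gives this step a gas-phase barrier of 32.5 kcal/mol.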